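A: We begin at the reactant end of the path, with the ring closed, and the reaction as drawn is `N#C[C:9]1(C#N)[CH2:5][N:7]1c1ccncc1>>N#C[C-:9](C#N)[N+:7](c1ccncc1)=[CH2:5]`.

B: What stands on the left of the arrow?

A: A three-membered ring made of C9, C5 and N7. C9 carries two cyano groups, C5 is a methylene carbon, and N7 carries a pyridine ring, bonded through the carbon para to the pyridine nitrogen.

B: And on the right?

A: The three-membered ring is gone. C9 bears a formal negative charge and keeps both cyano groups. N7 bears a formal positive charge and keeps the pyridine ring. C5 is a terminal methylene carbon, double-bonded to N7.

B: Which bonds have to change to get from one side to the other?

A: C9-C5 breaks, and N7-C5 rises to a double bond.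

B: What do we call the step?

A: As drawn, from left to right, this step is a ring opening of an aziridine to an azomethine ylide.

B: Then we need numbers. What do they refer to?

A: For the energies to come, barriers are counted from the minimum at the reactant end of the path; unless something else is named they are given in electronic energy, in the gas phase, at B3LYP-D3(BJ)/def2-SVP. For the bonds, by bond order is meant the Wiberg bond order in the IAO basis.

B: Let us look at C9-C5 on the way up the path. How long is it at a point on the climb, and how high does the energy stand there?

A: In the calculation, 23% into the stretch of the path in which the bonds change, the electronic energy at B3LYP-D3(BJ)/def2-SVP in the gas phase stands at 15.1 kcal/mol above the minimum at the reactant end of the path; C9-C5 is 1.74 Å long (bond order 0.79).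

B: Where does the transition state lie?

A: On the computed path, the transition state comes at 64% of the stretch of the path in which the bonds change, and judged by how far the bond changes have come, the transition state is central.

B: How many stages does the path have?

A: The path has a single stage.

B: How high is the transition state?

A: The calculation gives a barrier of 25.2 kcal/mol in electronic energy above the minimum at the reactant end of the path at B3LYP-D3(BJ)/def2-SVP in the gas phase. Beside it stands a barrier of 33.4 kcal/mol in electronic energy above the minimum at the reactant end of the path at ωB97M-V/def2-TZVP//B3LYP-D3(BJ)/def2-SVP in the gas phase.

B: Now the far side of the saddle point. What is left of C9-C5 at the last point we take?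

A: Along the computed path, 97% into the stretch of the path in which the bonds change, the electronic energy at B3LYP-D3(BJ)/def2-SVP in the gas phase stands at 21.4 kcal/mol above the minimum at the reactant end of the path; C9-C5 is 2.21 Å long (bond order 0.28). The point at 97% of that stretch is not the path's end: its energy stands 20.4 kcal/mol above the minimum at the product end of the path. The step comes out with a 1.0 kcal/mol reaction energy in electronic energy between the minima at the two ends of the path at B3LYP-D3(BJ)/def2-SVP in the gas phase. B3LYP-D3(BJ)/def2-SVP puts this step's reaction energy too low: on the same geometries ωB97M-V/def2-TZVP gives +9.1 kcal/mol.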